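The reactant `[H]/N=[C:2](\C)[CH2:4][CH:6](O)[OH:8]` is a short carbon chain. The imine carbon C2 bears a methyl group and the imine nitrogen, the methylene carbon C4 sits next to it, and the terminal carbon C6 bears two hydroxyl groups, one of them through O8. Both channels divide this chain into two molecules.

In channel 1, written `[H]/N=[C:2](\C)[CH2:4][CH:6](O)[OH:8]>>O[CH:6]=[CH2:4].[H]/N=[C:2](\C)[OH:8]`, the new bond C2-O8 forms, C4-C2 breaks and C6-O8 breaks, and C6-C4 rises to a double bond. The reacting atoms C2, C4, C6 and O8 make a ring of four atoms at the transition state, and the products are `C=CO` and `[H]/N=C(\C)O`.

In channel 2, written `[H]/[N:3]=[C:2](\C)[CH2:4][CH:6](O)[OH:8]>>O[CH:6]=[O:8].C[C:2]([NH2:3])=[CH2:4]`, the new bond N3-H8 forms, H8-O8 breaks and C4-C6 breaks. C6-O8 rises to a double bond, C2-C4 rises to a double bond, and C2-N3 drops to a single bond. Here the reacting atoms make a ring of six atoms, and the products are `O=CO` and `C=C(C)N`.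

From the structures alone, the forecaster reasoned that the ring of six atoms would be a comfortable arrangement for handing a hydrogen from oxygen to nitrogen. It reasoned that the imine nitrogen should accept the hydrogen readily, and that the new carbonyl group should stabilise the departing fragment. The forecaster pictured the ring of four atoms as a place of poor overlap, where no hydrogen relay would soften the shift of oxygen between two carbons. The forecaster judged that the products of channel 1 would gain no special stabilisation. The forecaster expected that channel 2 would have the markedly lower barrier.

The two saddle points can be described bond by bond; by bond order is meant the Wiberg bond order in the IAO basis, by charge the IAO charge, at B3LYP-D3(BJ)/def2-SVP on the data set's geometries. In the ring of four atoms, C2-O8 has made 60% of its change in bond order at the transition state of channel 1, and C6-O8 has made 66% of its change in bond order. For the carbon-carbon bond of that ring, C4-C2 has made 28% of its change in bond order. In the ring of six atoms, N3-H8 has made 72% of its change in bond order at the transition state of channel 2, and H8-O8 has made 74% of its change in bond order. For the carbon-carbon bond there, C4-C6 has made 33% of its change in bond order. On the position of the two saddle points, the transition state is central in both channels.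

The heights come next, and for them the level is B3LYP-D3/TZVP in the gas phase and the energies are given in electronic energy, unless something else is named; a barrier is counted from the reactant as the data set optimised it on its own. The energies are the RGD1 data set's own, at B3LYP-D3/TZVP; the set assigned each saddle point to its reaction with a trained classifier and reports no path followed from any of them at a DFT level; bond orders and charges are ours, at B3LYP-D3(BJ)/def2-SVP on the data set's geometries. On the two barriers: the blind forecast that channel 2 would have the lower barrier holds: the barrier in electronic energy at B3LYP-D3/TZVP in the gas phase (above the reactant as the data set optimised it on its own) on channel 1, 72.5 kcal/mol, is higher than that on channel 2, 21.0 kcal/mol. The calculation gives the difference directly: the barrier in electronic energy at B3LYP-D3/TZVP in the gas phase (above the reactant as the data set optimised it on its own) of channel 2 lies 51.5 kcal/mol below that of channel 1. On the verdict between the two, channel 2 is favoured over channel 1, of the channels that the data set holds from this reactant. On the size of the gap: the blind forecast of 22.0 kcal/mol for the gap by which channel 2 would lie below the other, both barriers taken in electronic energy at B3LYP-D3/TZVP in the gas phase (above the reactant as the data set optimised it on its own), came out 29.5 kcal/mol too small. For the two product sides the calculation gives this comparison: the reaction energy in electronic energy at B3LYP-D3/TZVP in the gas phase (between the molecules of the two sides, each as the data set optimised it on its own) on channel 1, 14.2 kcal/mol, is higher than that on channel 2, 4.7 kcal/mol.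

Which charge at the transition state goes with the barrier in this pair? In this pair the lower barrier in electronic energy at B3LYP-D3/TZVP in the gas phase goes with the more positive charge on C6 at the transition state. The values themselves stand side by side: the charge on C6 at the transition state of channel 2, 0.34 e, is more positive than that at the transition state of channel 1, 0.24 e.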